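`CC(C)(C)[C:5](C)(C)[C:2](=O)[N-:4][Cl:6]`

Take the anion in front of you and read it atom by atom. N4 carries the negative charge and holds Cl6. N4 is also bonded to the carbonyl carbon C2, and C2 is bonded to C5. What sits on C5? Two methyl groups and a tert-butyl group, and C5 carries no hydrogen. Here is the whole step as drawn: `CC(C)(C)[C:5](C)(C)[C:2](=O)[N-:4][Cl:6]>>CC(C)(C)[C:5](C)(C)[N:4]=[C:2]=O.[Cl-:6]`.

As drawn, from left to right, this step is a Hofmann rearrangement of an N-haloamide anion to an isocyanate and a halide ion.

Now compare the two sides, and you can list the changes yourself. On the right, C5 is bonded to N4, so C5-N4 forms. C5-C2 breaks, and so does N4-Cl6, which leaves Cl6 as a free chloride ion. C2-N4 rises to a double bond, and C2 keeps its oxygen. The methyl groups and the tert-butyl group on C5 stay where they are: C5 changes its partner from C2 to N4, and that is all that happens at C5. Notice also that the negative charge stands on N4 on the left and on Cl6 on the right. C5-N4 and N4-Cl6 share N4, while C5-N4 and C5-C2 share C5, so you have three bonds to watch and two atoms where they meet.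

You need one convention for all that comes: the setting, unless another is named: electronic energy, B3LYP-D3(BJ)/ma-def2-SVP (with p functions on hydrogen), a conductor-like polarizable continuum model of water, with a barrier measured from the minimum at the reactant end of the path; the geometries were optimised in that medium too. Bond orders are Wiberg bond orders in the IAO basis.

Start with N4 and the three atoms around it: C2, C5 and Cl6. In the calculation, the point at 26% of the stretch of the path in which the bonds change has an electronic energy at B3LYP-D3(BJ)/ma-def2-SVP (with p functions on hydrogen) in a conductor-like polarizable continuum model of water of 11.6 kcal/mol above the minimum at the reactant end of the path, with 2.29 Å for C5-N4 (bond order 0.15), 1.77 Å for C5-C2 (0.62), 2.30 Å for N4-Cl6 (0.47).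

Where does the transition state lie? At the transition state the three forming and breaking bonds stand, on average, at 40% of their change in bond order; under 40% counts as early and over 60% as late, so it is central; the per cent of the stretch measures something else, the place on the way.

How high is it, then? The path comes out with a barrier that comes to 12.1 kcal/mol in electronic energy above the minimum at the reactant end of the path at B3LYP-D3(BJ)/ma-def2-SVP (with p functions on hydrogen) in a conductor-like polarizable continuum model of water. Beside it stands a barrier that comes to 20.5 kcal/mol in electronic energy above the minimum at the reactant end of the path at ωB97M-V/def2-TZVP//B3LYP-D3(BJ)/ma-def2-SVP (with p functions on hydrogen) in a conductor-like polarizable continuum model of water.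

Now take the bonds in turn. The path has a single stage. Do the bonds change together or one after the other? Along the path N4-Cl6 changes before C5-N4, and along the path C5-C2 changes before C5-N4. Where on the stretch does the new bond reach the middle of its change? C5-N4 reaches half of its change at 61% of the stretch of the path in which the bonds change. Which has come further at the transition state, N4-Cl6 or C5-N4? N4-Cl6 is further along than C5-N4 at the transition state. And C5-N4 against C5-C2? At the transition state, C5-N4 is less advanced than C5-C2.

Look again at C5, with its two bonds, C5-N4 and C5-C2. Then the point at 76% of the stretch of the path in which the bonds change has an electronic energy at B3LYP-D3(BJ)/ma-def2-SVP (with p functions on hydrogen) in a conductor-like polarizable continuum model of water of 18.6 kcal/mol below the minimum at the reactant end of the path, with 1.81 Å for C5-N4 (bond order 0.63), 2.20 Å for C5-C2 (0.10), 2.92 Å for N4-Cl6 (0.01). The path goes on beyond the point at 76% of that stretch: the energy there is still 34.7 kcal/mol above the minimum at the product end of the path. For the step as a whole you get a reaction energy that comes to -53.3 kcal/mol in electronic energy between the minima at the two ends of the path at B3LYP-D3(BJ)/ma-def2-SVP (with p functions on hydrogen) in a conductor-like polarizable continuum model of water. B3LYP-D3(BJ)/ma-def2-SVP puts this step's reaction energy too low: on the same geometries ωB97M-V/def2-TZVP gives -45.1 kcal/mol.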